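Which groups sit on the reacting atoms of `Clc1ccc([CH:4]=[N+:7]=[N-:5])cc1.CS[CH:3]=[CH2:9]>>CS[C@H:3]1[N:5]=[N:7][C@H:4](c2ccc(Cl)cc2)[CH2:9]1`? C4 carries one hydrogen and a benzene ring with a chlorine para to C4, and it is doubly bonded to N7, which is doubly bonded to the terminal N5. N7 bears the positive formal charge and N5 the negative one. C3 carries one hydrogen and a sulfur that bears a methyl group. C9, at the other end of the carbon-carbon double bond, is a methylene end.

As drawn, from left to right, this step is a 1,3-dipolar cycloaddition of a diazo compound to an alkene.

Which molecules stand on each side? The left side holds two: the diazo compound `[N-:5]=[N+:7]=[CH:4]c1ccc(Cl)cc1` and methyl vinyl sulfide `[CH2:9]=[CH:3]SC`. The right side holds one, `CS[C@@H:3]1[CH2:9][C@@H:4](c2ccc(Cl)cc2)[N:7]=[N:5]1`, with C3 and C4 drawn as stereocentres and neither nitrogen bearing a formal charge.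

Which bonds change between the two sides? C4-C9 and N5-C3 are the new bonds, and they close a ring of five atoms: C3, N5, N7, C4 and C9. That ring holds a nitrogen-nitrogen double bond. C4-N7 drops to a single bond, and C9-C3 drops to a single bond. No pair of atoms bonded on the left stands unbonded on the right.

Electronic energies in the gas phase are used throughout; by reaction energy is meant the difference between the separate, relaxed molecules of the two sides; one set of geometries, optimised at B3LYP-D3(BJ)/def2-SVP, serves both levels.

For this step the calculation gives a reaction energy of -29.5 kcal/mol at B3LYP-D3(BJ)/def2-SVP and of -36.7 kcal/mol at ωB97M-V/def2-TZVP; the shift is -7.2 kcal/mol.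

Over 719 counted steps of this class, the median shift is -5.9 kcal/mol, with eight of ten between -7.4 kcal/mol and -4.4 kcal/mol; this step is among those counted and lies inside that span.

As to a further step of the class, the class's rule gives its reaction energy at ωB97M-V/def2-TZVP as the one at B3LYP-D3(BJ)/def2-SVP less 5.9 kcal/mol; the margin is 1.5 kcal/mol (how far the span above reaches from its median); the margin tells how well the one level can stand in for the other in this class, not how accurate either is.

This step by the rule: -29.5 kcal/mol less 5.9 kcal/mol comes to -35.4 kcal/mol, where ωB97M-V/def2-TZVP gives -36.7 kcal/mol, 1.3 kcal/mol away, inside the margin.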